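In `C[N+:9]([C-:6](c1ccccc1Cl)[CH:4]=[CH2:7])=[CH2:3]>>C[N:9]1[C:6](c2ccccc2Cl)=[CH:4][CH2:7][CH2:3]1` the one bond that has to be made is C3-C7, and the bonds that have to give up a drawn double bond are N9-C3 and C4-C7. As drawn, from left to right, this step is a 1,5-electrocyclisation of a C-vinyl azomethine ylide. The reactant carries two formal charges of opposite sign on neighbouring atoms, the positive one on N9 and the negative one on C6. N9 bears a methyl group and is double-bonded to C3, a methylene end. C6 bears a phenyl ring with a chlorine atom on the ring carbon next to the point of attachment, and it also bears the vinyl group, with C4 as its inner carbon, carrying one hydrogen, and C7 as its methylene end. The product is neutral and carries neither formal charge. It holds a five-membered ring of one nitrogen and four carbons. On the product side C3-C7 is the new bond, and it joins the two methylene ends of the reactant. No bond between two atoms is gone: N9-C3 drops to a single bond, C4-C7 drops to a single bond, and C6-C4 rises to a double bond. The energies are electronic, in the gas phase; reaction energies are differences between the reactant and the product, each at its lowest located minimum; both levels are run on one set of geometries, from B3LYP-D3(BJ)/def2-SVP. From B3LYP-D3(BJ)/def2-SVP to B3LYP-D3(BJ)/def2-TZVP this step's reaction energy goes from -36.6 kcal/mol to -34.4 kcal/mol, a shift of +2.2 kcal/mol. Within the class, over 124 counted steps, the shift has a median of +2.9 kcal/mol, eight of ten from +2.3 kcal/mol to +3.9 kcal/mol; this step, one of those counted, lies under that span. With a further step of this class in hand, the reaction energy at B3LYP-D3(BJ)/def2-TZVP is estimated as the one at B3LYP-D3(BJ)/def2-SVP plus 2.9 kcal/mol, with a margin of 1.0 kcal/mol, that span's farthest reach from its median; it is the shift's spread that the margin measures: how near either level comes to the true value is another matter. Applied to this step, the rule turns -36.6 kcal/mol into -33.7 kcal/mol (plus 2.9 kcal/mol); the calculation at B3LYP-D3(BJ)/def2-TZVP has -34.4 kcal/mol, a gap of 0.7 kcal/mol, inside the margin; a step beyond the span's end nearer the median can still lie inside the margin, which is the span's longer side. On the same geometries the more reliable ωB97M-V/def2-TZVP gives this step a reaction energy of -44.6 kcal/mol.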